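`C[n:8]1[n:2][n:7][c:5](-c2ccccc2[N+](=O)[O-])[n:6]1>>C[N-:8][N+:6]#[C:5]c1ccccc1[N+](=O)[O-].[N:2]#[N:7]`

`C[n:8]1[n:2][n:7][c:5](-c2ccccc2-c2ccccc2)[n:6]1>>C[N-:8][N+:6]#[C:5]c1ccccc1-c1ccccc1.[N:2]#[N:7]`

The pair shown is made of two reactions of a single class: from left to right as drawn, a loss of dinitrogen from a 2-substituted tetrazole to a nitrile imine each time.

A single group separates the two structures: the nitro member carries a nitro group where the phenyl member carries a phenyl group. On the left-hand side of each reaction stands one molecule, a tetrazole, whose five-membered ring holds four nitrogen atoms and one carbon atom. The ring atoms run N8, N2, N7, C5, N6 and back to N8; a methyl group stands on N8 and a benzene ring on C5. The right-hand side of each reaction holds two molecules: dinitrogen, made of N2 and N7, and a nitrile imine, an open chain running from the benzene ring through C5 and N6 to N8. Two ring bonds are gone, C5-N7 and N8-N2. C5-N6 is drawn as a triple bond on the right-hand side, and N2-N7 is the triple bond of dinitrogen. The chain carries formal charges, positive on N6 and negative on N8, where the drawn tetrazole ring has none. On both sides of each reaction, the changed group stands on the benzene ring carbon next to the one that bears C5. It lies on no atom whose bonds change and next to none: three bonds lie between C5 and the atom that joins the group to the benzene ring, the nitrogen in the nitro member and a carbon in the phenyl member.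

The four reaction energies are electronic energies, computed at B3LYP-D3(BJ)/def2-SVP; reaction energies are ranked with their signs, the more negative being the lower, and not ranked at 1.0 kcal/mol or less apart; one definition serves both members: right-hand side less left-hand side, taken between the separate, relaxed molecules of the two sides; in the solvent model no structure is relaxed again: reactants and products stand as optimised in the gas phase.

The nitro member's reaction energy in the gas phase amounts to 20.6 kcal/mol, the phenyl member's to 23.1 kcal/mol; the difference comes to 2.5 kcal/mol, and the lower value belongs to the nitro member.

In a conductor-like polarizable continuum model of acetonitrile the nitro member shows a reaction energy of 23.5 kcal/mol, the phenyl member one of 26.4 kcal/mol: a difference of 2.9 kcal/mol, and the nitro member lies lower.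

The difference, the phenyl member's reaction energy less the nitro member's, is what a formal exchange would cost or give: the phenyl member's reaction forwards together with the nitro member's backwards.

Between the gas phase and the conductor-like model of acetonitrile the shifts in reaction energy are +2.9 kcal/mol for the nitro member, +3.3 kcal/mol for the phenyl member; that takes the difference from +2.5 kcal/mol to +2.9 kcal/mol: a change of 0.4 kcal/mol.

From 46 reactions of this class 46 pairs were formed and counted: one reaction energy shifts by 2.2 kcal/mol and a pair's difference by 0.6 kcal/mol (median sizes); in eight pairs out of ten the difference changes by 1.6 kcal/mol at most; ranking is possible in the gas phase for 29 pairs: in the conductor-like model of acetonitrile the ranking comes out the same in 23, opposite in none, too close to call in 6; this pair was itself counted.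

Looking ahead to the next pair of this class, estimate the difference in the conductor-like model of acetonitrile by the one in the gas phase; eight times out of ten the two lie within 1.6 kcal/mol; of the 29 ranked pairs the ranking survives in 23; for a single reaction energy the median shift is 2.2 kcal/mol, two times the difference's 0.6 kcal/mol or more; the counts compare one setting with the other and give no verdict on the continuum model.

Held against that rule, this pair's difference changes by 0.4 kcal/mol, within the rule's 1.6 kcal/mol; the ranking is the same both times: the nitro member lies lower in the gas phase and in the conductor-like model of acetonitrile.

How often such an estimate holds was counted on some computed cases of the class; for further cases it may hold less often.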